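The same two molecules, `[S-:1][N+:3]#[C:6]c1ccccc1` and `[CH:8]#[C:4]COCC`, can join in two ways, and the paths differ only in which atom meets which. The sulfur-containing molecule has a chain of three atoms, S1, N3 and C6, with a formal negative charge on S1 and a formal positive charge on N3. C6 carries the phenyl ring and is joined to N3 by a triple bond. The other molecule is a terminal alkyne: its triple bond joins C8, which bears a hydrogen, to C4, which bears the ethoxymethyl group. Both ends of the three-atom chain, S1 and C6, must each find a carbon of that triple bond, and there are two ways to pair them.

On the substituted carbon at sulfur path, S1 goes to the substituted carbon C4 and C6 goes to the terminal carbon C8, giving the new bonds S1-C4 and C6-C8: `c1ccc([C:6]#[N+:3][S-:1])cc1.CCOC[C:4]#[CH:8]>>CCOC[c:4]1[s:1][n:3][c:6](-c2ccccc2)[cH:8]1`. On the substituted carbon at carbon path the partners are swapped, and the new bonds are C6-C4 and S1-C8: `c1ccc([C:6]#[N+:3][S-:1])cc1.CCOC[C:4]#[CH:8]>>CCOC[c:4]1[c:6](-c2ccccc2)[n:3][s:1][cH:8]1`. Each path makes one carbon-carbon bond and one carbon-sulfur bond. In both, the phenyl ring stays on C6, the ethoxymethyl group stays on C4 and the hydrogen stays on C8. The C6-N3 and C4-C8 links are drawn as triple bonds in the starting molecules and as ring bonds in the products.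

The two products are isomers. Each is a five-membered ring of one sulfur, one nitrogen and three carbons, with sulfur and nitrogen adjacent. In `CCOCc1cc(-c2ccccc2)ns1` the ethoxymethyl group stands on the ring carbon next to sulfur, the phenyl ring stands on the carbon next to nitrogen, and the ring hydrogen lies on the carbon between them. In `CCOCc1csnc1-c1ccccc1` the ethoxymethyl group and the phenyl ring stand on neighbouring ring carbons, and the ring hydrogen lies on the carbon next to sulfur.

Three questions stand open. How long are the new bonds at each transition state? Which pairing has the smaller barrier? And what sets the two transition states apart?

The optimised structures settle the distances: the calculation locates C6-C8 at 2.27 Å and S1-C4 at 2.79 Å at the transition state of the substituted carbon at sulfur path. The rival pairing has C6-C4 at 2.33 Å and S1-C8 at 2.65 Å at the transition state of the substituted carbon at carbon path.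

Next come the heights of these two saddle points. Unless something else is named, barriers are counted from the separated molecules and given in electronic energy, in the gas phase, at ωB97M-V/def2-TZVP//B3LYP-D3(BJ)/def2-SVP. Going from the substituted carbon at carbon path to the substituted carbon at sulfur path lowers the barrier in electronic energy above the separated molecules at ωB97M-V/def2-TZVP//B3LYP-D3(BJ)/def2-SVP in the gas phase by 1.2 kcal/mol, from 11.7 kcal/mol to 10.5 kcal/mol. On that gap, the substituted carbon at sulfur path is favoured over the substituted carbon at carbon path, of the paths computed.

What do the forming bonds look like at these two points? Here the bond orders are of Wiberg's kind, in the IAO basis, at B3LYP-D3(BJ)/def2-SVP. As for the position of the saddle points along their paths, the transition state is early in both paths. For the pair of forming bonds on the rival pairing, S1-C8 and C6-C4 are about equally far along at the transition state of the substituted carbon at carbon path. Set side by side, the two paths are about the same in the mean share of their change in bond order that the two forming bonds have made and the synchronicity, all at the transition state.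

The products differ in where the ethoxymethyl group and the ring hydrogen stand, and the calculation compares them as well: the reaction energy in electronic energy between the separate, relaxed molecules of the two sides at ωB97M-V/def2-TZVP//B3LYP-D3(BJ)/def2-SVP in the gas phase on the substituted carbon at sulfur path, -85.9 kcal/mol, is higher than that on the substituted carbon at carbon path, -87.2 kcal/mol. A second pair of barriers comes from the method that optimised the geometries: the barrier in electronic energy above the separated molecules at B3LYP-D3(BJ)/def2-SVP in the gas phase on the substituted carbon at sulfur path, 6.3 kcal/mol, is lower than that on the substituted carbon at carbon path, 7.4 kcal/mol.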